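Let us put the step on the board: `CCOC(=O)[C@@H]1CC(C(=O)[c:4]2c(N)cc[c:5](OC)[cH:1]2)=NN1Cc1ccccc1.[CH3:6]>>CCOC(=O)[C@@H]1CC(C(=O)[C:4]2=C(N)C=C[C:5](OC)[C@H:1]2[CH3:6])=NN1Cc1ccccc1`. The forecaster reasoned that a methyl radical would add here to an unsubstituted ring carbon of an aromatic ketone and form a new sigma bond from C6 to C1. The forecaster expected a radical adduct with the unpaired electron spread over C4, C5 and the ring carbon opposite C1. It reasoned that the lost ring stabilisation would be partly repaid by the new bond and by that spread. The forecaster thought that the acyl group on C4 could stabilise the radical through its carbonyl. It expected a further small stabilisation from the oxygen lone pair of the methoxy group on C5. The amino group was thought to contribute little directly. The forecaster judged the methyl radical to be close to neutral in polarity with a slight nucleophilic leaning. It expected the ketone to help a little and the electron-rich ring to hinder a little. The forecaster assumed that an unactivated benzene ring would mark the reference barrier. It expected the acyl and methoxy groups to bring that barrier down somewhat, and dispersion attraction with this large substrate should help slightly at the transition state. The forecaster pictured a transition state with a long forming bond and a ring carbon only slightly pyramidalised. It expected a C1-C6 distance typical of methyl addition to aromatic rings.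

What happens here is an attack of a small carbon radical at a ring carbon of a six-membered aromatic ring. On our drawing, C1 sits between C4, which bears the ketone, and C5, which bears the methoxy group. In the product as drawn, C1-C5 and C4-C1 drop to single bonds and C5 carries the unpaired electron.

Before any energy reaches the board, a word on the source. The neural network potential OrbMol v2 produced both geometries and energies. The zero is the separated molecules, in gas-phase electronic energy.

Now we ask how high the climb is. We write down a 5.6 kcal/mol barrier. The blind forecast of 7.0 kcal/mol for the barrier turned out 1.4 kcal/mol too high. Next to it we note a reaction energy of -23.3 kcal/mol, between the separated, relaxed molecules of the two sides. The path began from a single starting conformer.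

Now we look at the geometry around the attacked carbon. Our two ring bonds begin with a C1-C5 separation of 1.37 Å at the reactant end and C4-C1 at 1.41 Å in the path's first minimum. Beside them we set C1-C5 at 1.40 Å in the transition structure and C4-C1 at 1.43 Å in the transition structure. The third column of our sketch holds C1-C5 at 1.49 Å at the end of the path and C4-C1 at 1.51 Å at the path's product end. For the new bond itself we write down C1-C6 at 1.55 Å at the product end and C1-C6 at 2.26 Å at the transition state. The guess of 2.30 Å for C1-C6 turned out 0.04 Å too long. The potential was built to copy ωB97M-V/def2-TZVPD. The energy of the separated reactants was raised by four tenths of a kcal/mol, to match DFT on related steps.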